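In `C[C:6](N)([CH:8]=O)[NH2:1]`, C6 bears four groups: a methyl group, an unlabelled amino group, the amino group of N1 and the formyl group of C8. N1 carries two hydrogens, one of which is H1. C8 carries one hydrogen of its own and a double bond to oxygen. H1 stands on a nitrogen attached to C6, and C8 is attached to that same carbon, so C6 alone lies between N1 and C8. The molecule is an open chain with no ring and no formal charge. The step as drawn is `C[C:6](N)([CH:8]=O)[NH2:1]>>[H]/[N:1]=[C:6](/C)N.O=[CH2:8]`. The steps of its class are taken from two public data sets and computed anew: those in which the same pattern of bonds between the same elements forms, breaks and changes in order. The reactant splits into two molecules. Four bonds change: one forms, two break, and one changes its order. C6-C8 breaks. N1-H1 breaks and C8-H1 forms, so H1 ends on C8. C6-N1 rises to a double bond. The reacting atoms N1, C6, C8 and H1 form a ring of four atoms at the saddle point. The oxygen on C8, the methyl group and the unlabelled amino group keep their bonds on both sides of the step. What is new in `[H]/[N:1]=[C:6](/C)N`, an amidine, is the double bond from C6 to N1: C6 now bears this nitrogen with its one hydrogen, the methyl group and the amino group. What is new in `[CH2:8]=O`, formaldehyde, is the second hydrogen on C8. Both barriers are electronic energies in the gas phase, counted from the minimum at the reactant end of the path, on geometries from B3LYP-D3(BJ)/def2-SVP. Between M06-2X/def2-TZVP and ωB97M-V/def2-TZVP this step's barrier moves by -0.1 kcal/mol: from 84.8 kcal/mol to 84.7 kcal/mol. Among the 175 steps of its class computed alike the median move is -0.5 kcal/mol; between -2.0 kcal/mol and +0.7 kcal/mol lie eight of ten: this step lies inside that span. Between M06-2X/def2-TZVP and ωB97M-V/def2-TZVP the class's median move is small, -0.5 kcal/mol: on a next step of this class computed alike it is the allowance that counts: 1.5 kcal/mol around the barrier at M06-2X/def2-TZVP with the median added, as in eight of ten or more of these steps. For this step the sum is 84.3 kcal/mol and the barrier at ωB97M-V/def2-TZVP 84.7 kcal/mol: 0.4 kcal/mol apart, within the allowance; taken as it is, the barrier at M06-2X/def2-TZVP misses that at ωB97M-V/def2-TZVP by 0.1 kcal/mol; this step is itself among the 175 steps counted.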